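`Clc1ccc([C:9]#[N+:7][S-:1])cc1.Cl[C:2]#[CH:8]`

The para-chlorophenyl group sits on C9 of the nitrile sulfide, the chlorine sits on C2 of the alkyne, and a hydrogen sits on C8, the alkyne's other end. The reaction as drawn is `Clc1ccc([C:9]#[N+:7][S-:1])cc1.Cl[C:2]#[CH:8]>>Clc1ccc(-[c:9]2[n:7][s:1][c:2](Cl)[cH:8]2)cc1`. The step drawn here, read from left to right, is a 1,3-dipolar cycloaddition of a nitrile sulfide to an alkyne. The nitrile sulfide is a chain of three atoms, with C9 triple-bonded to N7 and N7 singly bonded to S1. The drawing puts a formal positive charge on N7 and a formal negative charge on S1. A further chlorine stands on the benzene ring, para to C9. The alkyne is chloroethyne, a two-carbon molecule with a triple bond between C2 and C8. On the product side there is one molecule, an isothiazole, drawn with no formal charges. Its five-membered ring runs S1, N7, C9, C8, C2 and back to S1. Two bonds form: C9-C8 is a new bond, joining the aryl-bearing carbon to the hydrogen-bearing carbon, and S1-C2 is a new bond, joining the sulfur to the chlorine-bearing carbon. The triple bonds between C9 and N7 and between C2 and C8 are gone, and each of those atom pairs now stands as neighbours in the ring. The comparison is of electronic energies in the gas phase; a reaction energy is the difference between the separate, relaxed molecules of the two sides; both levels are run on one set of geometries, from B3LYP-D3(BJ)/def2-SVP. The reaction energy of this step is -77.3 kcal/mol at B3LYP/def2-SVP, -84.5 kcal/mol at B3LYP-D3(BJ)/def2-SVP, a shift of -7.2 kcal/mol. Over 396 counted steps of this class, the shift has its median at -8.8 kcal/mol; -10.6 kcal/mol to -7.0 kcal/mol holds eight of ten; this step, one of those counted, lies inside that span. Given a further step of the class, take 8.8 kcal/mol off the value at B3LYP/def2-SVP, and the result estimates its reaction energy at B3LYP-D3(BJ)/def2-SVP, give or take 1.8 kcal/mol, as far as that span reaches from the median; that margin is on the change of level alone. For this step the rule yields -77.3 kcal/mol less 8.8 kcal/mol, that is -86.1 kcal/mol; the calculation at B3LYP-D3(BJ)/def2-SVP has -84.5 kcal/mol, a gap of 1.6 kcal/mol, inside the margin.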